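Start at the reactant end of the path, with every bond still as drawn. The reactant is `C=[C:3](C#N)[C:7](C)(O)[C-:4]=[NH2+:2]`. Its centre is C7, a carbon that carries a methyl group, a hydroxyl group and two further carbon neighbours. One neighbour is C3, the inner carbon of an alkene that also bears the cyano group. The other neighbour is C4, which is drawn with a negative formal charge and a double bond to N2, the nitrogen that holds the positive formal charge and two hydrogens.

The product is `C=[C:3](C#N)/[C:4]([NH2:2])=[C:7](\C)O`. Here C3, with its methylene end and its cyano group still attached, sits on C4. C7 keeps its methyl and hydroxyl groups. So the whole alkenyl group moves from one carbon to the neighbouring one. C4-C3 forms. C7-C3 breaks. In the drawings C4-N2 drops to a single bond, and C4-C7 rises to a double bond. At the transition state C3, C4 and C7 make up a ring of three atoms, and C4-N2 lies outside that ring.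

That leaves several things open. Where on the path does the top of the climb lie? How high is it? How do the atoms stand there? Does C3 let go of C7 and take hold of C4 in a single motion, or in a sequence?

Two conventions are needed to read what comes next. For the bonds, bond orders are Wiberg bond orders in the IAO basis and charges are IAO charges. For the energies, energies are given in electronic energy at B3LYP-D3(BJ)/def2-SVP in the gas phase, unless something else is named, and a barrier is counted from the minimum at the reactant end of the path.

The place to look is the triangle of carbons, with C3 between its old partner and its new one. The calculation finds that at 35% of the stretch of the path in which the bonds change the electronic energy at B3LYP-D3(BJ)/def2-SVP in the gas phase is 28.2 kcal/mol above the minimum at the reactant end of the path, with C4-C3 at 1.78 Å (bond order 0.57), C7-C3 at 1.81 Å (0.52). This point is the top of the path, and the climb to it comes out as a barrier in electronic energy above the minimum at the reactant end of the path at B3LYP-D3(BJ)/def2-SVP in the gas phase that comes to 28.2 kcal/mol. A second energy evaluation on the same geometries yields a barrier in electronic energy above the minimum at the reactant end of the path at ωB97M-V/def2-TZVP//B3LYP-D3(BJ)/def2-SVP in the gas phase that comes to 31.9 kcal/mol.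

Next comes the far end of the stretch, where the thing to check is how C3 stands to each of its two carbon partners once the migration is over. In the computed path, at 99% of the stretch of the path in which the bonds change the electronic energy at B3LYP-D3(BJ)/def2-SVP in the gas phase is 1.8 kcal/mol below the minimum at the reactant end of the path, with C4-C3 at 1.49 Å (bond order 1.01), C7-C3 at 2.29 Å (0.05).

What remains is the question of sequence for the two bonds to C3, and on that along the path C4-C3 and C7-C3 change together.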